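What could the forecaster see? It saw the structures, the bonds that change, the level and the medium, and it saw no number of the calculation. The step as drawn is `CC(C)(C)[C:5]1=[C:9](C)[CH2:4][N:1]=[N:2][CH2:8]1>>CC(C)(C)[C:5]([C:9](C)=[CH2:4])=[CH2:8].[N:2]#[N:1]`. 

The step drawn here, read from left to right, is a retro-Diels-Alder loss of dinitrogen from a 3,6-dihydropyridazine to a diene.

What do the structures themselves say? The six-membered ring runs through C4, N1, N2, C8, C5 and C9. It holds a nitrogen-nitrogen double bond and a carbon-carbon double bond between C5 and C9. C5 carries the tert-butyl group and C9 carries the methyl group. C8-N2 and C4-N1 break, and N1 and N2 leave as dinitrogen. C8-C5 and C9-C4 rise to double bonds, N1-N2 rises to a triple bond, and C5-C9 drops to a single bond.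

How easily should the ring come apart? The forecaster pictured the ring fragmenting in one event. It reasoned that the departure of dinitrogen would supply an unusually large driving force. It judged that this ring should therefore fragment much more easily than an all-carbon ring would.

Where on the path should the transition state lie? The forecaster reasoned that so large a driving force should place it early. It expected the carbon-nitrogen bonds to be only moderately stretched at that point. It also expected the diene character of the carbon framework to be just beginning to develop.

Should the two sides of the ring differ? The forecaster reasoned that the tert-butyl group next to C8 would pull that side apart first. It therefore expected C8-N2 to be the longer of the two breaking bonds.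

How high is the climb? The level is ωB97M-V/def2-TZVP//B3LYP-D3(BJ)/def2-SVP in the gas phase and the energies are given in electronic energy, unless something else is named; a barrier is counted from the reactant at its lowest located minimum. The calculation gives a 15.5 kcal/mol barrier in electronic energy above the reactant at its lowest located minimum at ωB97M-V/def2-TZVP//B3LYP-D3(BJ)/def2-SVP in the gas phase. The blind forecast of 27.0 kcal/mol for the barrier in electronic energy above the reactant at its lowest located minimum at ωB97M-V/def2-TZVP//B3LYP-D3(BJ)/def2-SVP in the gas phase lies 11.5 kcal/mol over the calculated value.

What separates the two sides of the step? The step comes with a reaction energy of -36.4 kcal/mol in electronic energy between the separate, relaxed molecules of the two sides at ωB97M-V/def2-TZVP//B3LYP-D3(BJ)/def2-SVP in the gas phase.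

How long are the breaking bonds at the top of the climb? The path opens with C8-N2 at 1.50 Å at the reactant end of the path, and next comes C8-N2 at 1.84 Å at the transition state. The forecast of 2.12 Å for C8-N2 is 0.28 Å longer than the calculated value. On the other side of the ring stand C4-N1 at 1.49 Å at the reactant end of the path and C4-N1 at 1.85 Å at the transition state. The forecast of 2.05 Å for C4-N1 is 0.20 Å longer than the calculated value. C8-N2 at the transition state, 1.84 Å, and C4-N1, 1.85 Å, are about the same.

What do the atoms of the breaking bonds carry? Charges are IAO charges and bond orders are Wiberg bond orders in the IAO basis, at B3LYP-D3(BJ)/def2-SVP. One carbon end shows a charge of -0.19 e on C8 at the reactant end of the path and a charge of -0.22 e on C8 at the transition state. One nitrogen shows a charge of -0.10 e on N1 at the reactant end of the path and a charge of -0.07 e on N1 at the transition state.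

What has become of the other ring bonds at the saddle point? The carbon framework has a bond order of 1.29 for C8-C5, a bond order of 1.29 for C9-C4 and a bond order of 1.49 for C5-C9. The departing nitrogen pair has a bond order of 2.36 for N1-N2.

Where on the path does the saddle point lie? The two carbon-nitrogen bonds show a bond order of 0.58 for C8-N2 and a bond order of 0.57 for C4-N1. Along the path C4-N1 and C8-N2 change together, and the path has a single stage. At the transition state, C4-N1 and C8-N2 are about equally far along. C8-N2 has covered 40% of the way to its product bond order at the transition state, and C4-N1 has covered 41% of the way to its product bond order. The two breaking bonds have made 41% of their change in bond order on average. The blind forecast that the transition state would be early does not hold: the transition state is central.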